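`[Pd+:2]([c:5]1c(nc([C@H]2[C@H](O)[C@H]([C@H](O)[C@H](O2)CO)O)s1)Cc1ccc(CC)cc1)(<-[OH:6][B-:1](O)([c:4]1sccc1)O)<-[P:3](C)(C)C`

Next to the metal sit the thiazole ring, bonded through C5, and the hydroxyl O6, which also sits on boron B1. Here is the step: `[Pd+:2]([c:5]1c(nc([C@H]2[C@H](O)[C@H]([C@H](O)[C@H](O2)CO)O)s1)Cc1ccc(CC)cc1)(<-[OH:6][B-:1](O)([c:4]1sccc1)O)<-[P:3](C)(C)C>>[Pd:2]([c:5]1sc([C@@H]2O[C@H](CO)[C@H]([C@H](O)[C@H]2O)O)nc1Cc1ccc(CC)cc1)(<-[OH:6][B:1](O)O)([c:4]1sccc1)<-[P:3](C)(C)C`

As drawn, the step is a transmetalation from a bound boronate. Boron B1 holds O6, further hydroxyls and a thiophene ring through C4, while the thiazole also carries an ethylbenzyl group and a sugar ring with its hydroxyls. Pd2 carries trimethylphosphine through P3. Pd2-C4 forms and C4-B1 breaks. At the end of the step, thiophene sits on the metal beside the thiazole, and boric acid stays attached through O6. The neural network potential OrbMol v2 produced both geometries and energies.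

The forecaster, working from the drawing alone, reasoned that a cationic metal facing an anionic boron would push the transfer along, especially in the gas phase. C4 seemed already to touch Pd2 through a weak contact with the ring's pi system, so the forecaster pictured a pre-organised complex in which C4 slid into a true sigma bond while boron relaxed from tetrahedral towards trigonal. With oxygens crowding boron, the C4-B1 bond looked fairly weak and polarised, and the main penalty seemed to be C4 landing opposite the strongly donating phosphine, which kept the barrier from vanishing and made the forecaster settle on a modest climb. The product was judged downhill, with the charges neutralised and a strong palladium-aryl bond gained, though the lost ion-pair attraction and the strain between the carbon ligands were thought to give back part of that gain. The saddle point was placed somewhat early, given the downhill energy, yet compact, given the bridged geometry, with the forming bond only a little stretched beyond its final value and the breaking bond stretched a fair way.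

Now the calculation, geometry first. The potential mimics ωB97M-V/def2-TZVPD. The drawing leaves it out, but C4 bridges B1 and Pd2 from the start. Around Pd2, C4 faces P3 and O6 faces C5 in the transition structure. Pd2-C4 runs from 2.36 Å through 2.11 Å at the saddle to 2.04 Å. C4-B1 runs from 1.66 Å in the first minimum to 2.02 Å in the transition state. The guess for the forming bond at the transition state, 2.20 Å, proved 0.09 Å too long. For the breaking bond at the transition state the forecast stood at 1.83 Å, 0.19 Å too short. Now the remaining bonds and the angle at the metal. At the transition state B1-O6 comes to 1.48 Å; it is 1.55 Å in the first minimum and 1.40 Å in the second minimum. Pd2-O6 runs from 2.12 Å in the first minimum to 2.14 Å in the transition structure. Pd2-P3 is 2.23 Å in the first minimum, 2.29 Å at the transition state and 2.34 Å in the second minimum. The angle C4-Pd2-O6 is 67° in the first minimum, 77° at the saddle point and 90° in the second minimum.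

Energies next. Numbers mean gas-phase electronic energy, counted from the starting form, except where stated. The step costs a climb of 7.9 kcal/mol in electronic energy to the saddle point and a free energy barrier of 7.7 kcal/mol at 298 K (Grimme's treatment of low modes). The path was traced from one initial conformer. The forecast of 9.0 kcal/mol for the barrier in electronic energy lay 1.1 kcal/mol too high. Counted from the start, the final form is 9.1 kcal/mol lower in electronic energy, and in free energy at 298 K the end lies at -9.3 kcal/mol against the start. The final form faces a return barrier of 17.0 kcal/mol in electronic energy. The guess for end minus start in electronic energy, -16.0 kcal/mol, came out 6.9 kcal/mol too low. No further arrangement of the groups round palladium was computed.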